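Take the drawing in front of you and read off what sits at the reacting atoms: `C[C:9]1=[C:3](c2ccoc2)[CH2:4][C:2](=[O:6])[CH2:5]1>>C[C:9]([C:3](c1ccoc1)=[CH2:4])=[CH2:5].[C-:2]#[O+:6]`. The step drawn here, read from left to right, is a cheletropic loss of carbon monoxide from a cyclic ketone to a diene.

What is the reactant? It is a ketone in a ring of five atoms, with O6 double-bonded to C2. Two methylene groups, C4 and C5, are bonded to that carbonyl carbon. What sits next to them? C3 is joined to C4 and bears a furan ring through one of that ring's carbons, while C9 is joined to C5 and bears a methyl group. C3 and C9 share the one carbon-carbon double bond of the ring. And the products? You get the open-chain diene `[CH2:5]=[C:9](C)[C:3](=[CH2:4])c1ccoc1` and carbon monoxide `[C-:2]#[O+:6]`, which is drawn with a triple bond between C2 and O6, a negative charge on C2 and a positive charge on O6. Which bonds break? Two of them: C4-C2 and C5-C2. Then C4-C3 rises to a double bond, C9-C5 rises to a double bond, and C3-C9 drops to a single bond.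

Nothing was optimised in a solvent model: the gas-phase geometries are kept, and the energy in such a model is computed on them as they are; barriers are heights above the reactant at its lowest located minimum; every barrier here is an electronic energy at B3LYP-D3(BJ)/def2-SVP. For this step a barrier of 59.4 kcal/mol in a conductor-like polarizable continuum model of acetonitrile stands beside one of 61.4 kcal/mol in the SMD (solvation model based on density) continuum model of acetonitrile; the shift with the change of model is +2.0 kcal/mol. Across the 453 steps counted in this class, a median shift of +1.3 kcal/mol is found, and a span of +1.0 kcal/mol to +2.1 kcal/mol for eight of ten; this step is one of the counted; it lies within that span. When a further step of the class is taken up, add 1.3 kcal/mol to its barrier in the conductor-like model of acetonitrile to estimate the one in the SMD model of acetonitrile, in most cases within 0.8 kcal/mol, the span's greatest distance from the median; such a margin leaves each model's own error aside; more than half of the median shift is margin here (0.8 kcal/mol of 1.3 kcal/mol): the direction carries to a further step, the size much less so. For the step at hand, 59.4 kcal/mol plus 1.3 kcal/mol gives 60.7 kcal/mol, and the calculation in the SMD model of acetonitrile has 61.4 kcal/mol; the two lie 0.7 kcal/mol apart, inside the margin; the barrier in the conductor-like model of acetonitrile, left as it is, lies 2.0 kcal/mol from the value computed in the SMD model of acetonitrile.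

How often such an estimate holds was counted on some computed cases of the class; for further cases it may hold less often.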